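Start with me at the reactant end of the path, where no bond has started to change, and look at the reaction as drawn: `O=C/[CH:4]=[CH:5]\[O:6][CH2:7][C:3]#[CH:8]>>O=C[C@@H:4]([CH:8]=[C:3]=[CH2:7])[CH:5]=[O:6]`. As drawn, from left to right, this step is a propargyl Claisen-type [3,3]-sigmatropic rearrangement to an allene.

What do you have on the left? One open chain, with no ring anywhere in it. Read it from the aldehyde end. A formyl group sits on C4, and C4 carries one hydrogen besides. C4 is joined by a double bond to C5, which carries one hydrogen and the ether oxygen O6. From O6 the chain runs on to C7, a methylene carbon, and C7 is joined to C3, the inner carbon of a terminal alkyne. C3 bears no hydrogen; C8, at the end of the triple bond, bears one.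

Which bonds must change? Go through the two sides atom by atom. One bond forms, one bond breaks, and four others change their order. C4-C8 forms, a new carbon-carbon bond between the two ends of the chain. O6-C7 breaks, and the chain is cut at the ether oxygen. C5-O6 rises to a double bond. C4-C5 drops to a single bond. C7-C3 rises to a double bond. C3-C8 goes from the triple bond of the alkyne to a double bond.

What stands on the right, then? C4 still holds its one hydrogen, and it now has three carbon neighbours: the old formyl group, a new formyl group made of C5 and O6, and C8. As drawn, the product bears two formyl groups on C4. C8 is one end of an allene, with C3 in the middle bearing no hydrogen, and C7 as the methylene end.

And at the saddle point? There the reacting atoms C4, C5, O6, C7, C3 and C8 form a ring of six atoms, and the formyl group on C4 stands outside that ring. How high is the climb to that point, and how far have C4-C8 and O6-C7 come when you reach it?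

Counted from the minimum at the reactant end of the path, the energies are electronic, at B3LYP-D3(BJ)/def2-SVP in the gas phase; how far a bond has come is measured by the share made of its change in Wiberg bond order from end to end of the path. This step's barrier is 27.6 kcal/mol and its reaction energy -17.1 kcal/mol. At the saddle point C4-C8 measures 2.23 Å (bond order 0.30) and O6-C7 measures 1.83 Å (bond order 0.49). At the saddle point the two forming and breaking bonds have come 39% of their way on the mean; its class, 150 steps computed alike, has a median of 39%, with eight of ten from 32% to 40%: this step lies at that median. These steps split at their median reaction energy, -23.1 kcal/mol: the more downhill half has its saddle points at a median of 37%, the other half at 40%: in this class the bonds have come less far at the saddle points of the more downhill steps; this step is of the less downhill half. Beside two other classes computed alike, from the most downhill on, each with its median reaction energy and the median of how far the bonds have come at its saddle points: 168 steps of the kind a 1,3-dipolar cycloaddition of a nitrile ylide to an alkene: -61.8 kcal/mol, 23%; this step's own class, 150 steps: -23.1 kcal/mol, 39%; 163 steps of the kind a loss of dihydrogen from a five-membered ring (a 1,4-elimination across the ring): +9.1 kcal/mol, 47%. In this step's class the bonds have come within 7 points of the class's median in eight of ten or more of the steps: so much to allow for on a next step of the class; less far the more downhill that next step is. At the more reliable ωB97M-V/def2-TZVP the median reaction energy for the 1,3-dipolar cycloaddition of a nitrile ylide to an alkene would be about -70 kcal/mol in place of -61.8 kcal/mol.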